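`O=[C:4]1[CH:3]=[C:8](Cl)[C@@H:6]1F>>O=[C:4]=[CH:3]/[C:8](Cl)=[CH:6]/F`

`O=[C:4]1[CH:3]=[C:8](Cl)[C@@H:6]1Oc1ccccc1>>O=[C:4]=[CH:3]/[C:8](Cl)=[CH:6]/Oc1ccccc1`

The two reactions drawn here belong to one class: read from left to right, each is an electrocyclic ring opening of a cyclobutenone to a vinylketene.

One group separates the two structures: the fluoro member carries a fluorine atom on C6, and the phenoxy member carries a phenoxy group there, joined to C6 through its oxygen. The rest of the two drawings is shared. Each starting molecule is a four-membered carbon ring with a ketone in it. The ring runs C4, C3, C8, C6 and closes back to C4. C4 is the ketone carbon. C3 carries a hydrogen and is double-bonded to C8, which carries a chlorine atom. C6 is a stereocentre bonded to C8 and C4, and its other two substituents are a hydrogen and the varied group. In both reactions one bond breaks, the ring bond C4-C6, and no bond forms between atoms that were unbonded. Along the remaining chain, C4-C3 rises to a double bond, C3-C8 drops to a single bond, and C8-C6 rises to a double bond. The varied group sits directly on C6, an atom that loses a bond. Each product is an open chain: a ketene unit of oxygen, C4 and C3, joined at C3 to C8, with a double bond from C8 to C6 that holds the chlorine on C8 and the varied group on C6.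

Gaps of 1.0 kcal/mol or less are left uncalled; all barriers here are electronic energies in the gas phase; the zero of both barriers is the reactant at its lowest located minimum; each structure is the one optimised at B3LYP-D3(BJ)/def2-SVP, whatever the level of its energy.

The barriers at B3LYP-D3(BJ)/def2-SVP are 21.0 kcal/mol for the fluoro member and 19.9 kcal/mol for the phenoxy member, a gap of 1.1 kcal/mol with the phenoxy member as the lower.

At ωB97M-V/def2-TZVP the barrier is 25.0 kcal/mol for the fluoro member and 24.3 kcal/mol for the phenoxy member; at 0.7 kcal/mol apart the two are too close to call.

With the change of level the fluoro member's barrier moves by +4.0 kcal/mol and the phenoxy member's by +4.4 kcal/mol: the gap (the phenoxy member's barrier less the fluoro member's) goes from -1.1 kcal/mol to -0.7 kcal/mol and so moves by 0.4 kcal/mol.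

Among 350 counted pairs that 307 reactions of the class form, barriers move by 3.1 kcal/mol in the median, gaps by 0.5 kcal/mol, each taken without its sign; in eight of ten pairs the gap moves by 0.9 kcal/mol at most; of the 237 pairs whose gap is called at B3LYP-D3(BJ)/def2-SVP, the order is kept at ωB97M-V/def2-TZVP by 192, turned round by none and too close to call for 45; this pair is among those counted.

When a further pair of the class is taken up, the gap at ωB97M-V/def2-TZVP is usually found within 0.9 kcal/mol of the gap at B3LYP-D3(BJ)/def2-SVP; a single barrier is another matter: its median move, 3.1 kcal/mol, is at least twice the gap's, 0.5 kcal/mol; these numbers are on the change of level alone, not on how true either level is.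

For this pair the gap's move is 0.4 kcal/mol: within the 0.9 kcal/mol of eight in ten; the pair's order, called at B3LYP-D3(BJ)/def2-SVP, comes too close to call at ωB97M-V/def2-TZVP.

How often such an estimate holds was counted on some computed cases of the class; for further cases it may hold less often.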